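`c1(O)c[c:4]([OH:7])[c:9](-[c:3]2[nH:10]n[cH:5][c:1]2-[c:6]2[cH:11]cc(cc2)OC)[c:12](c1)[OH:8]`

This molecule has a central pyrazole ring that carries a methoxyphenyl ring at C1 through the bond C1-C6 and a trihydroxyphenyl ring at C3 through the bond C3-C9: `c1(O)c[c:4]([OH:7])[c:9](-[c:3]2[nH:10]n[cH:5][c:1]2-[c:6]2[cH:11]cc(cc2)OC)[c:12](c1)[OH:8]`. The moving part is the bond C3-C9, about which the trihydroxyphenyl ring turns against the pyrazole. The motion is a turn around the bond linking two aromatic rings, through the flat form. Each end of that bond has its own flanking atoms. Around C3-C9, C1 bears an aryl ring, N10 bears a hydrogen, C4 bears a hydroxy group and C12 bears a hydroxy group. The origin of both energies and geometries is the neural network potential OrbMol v2.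

The forecaster saw hindered positions on both sides of the moving bond. The forecaster judged that the rings began well twisted, as the hydroxy group on C12 could not lie beside the aryl group on C1. The twist was expected to stop short of perpendicular, as conjugation favoured some flattening, the hydrogen on N10 could lean towards the oxygen on C4, and H8 could point at the electron cloud of a neighbouring ring. In the flat form the forecaster counted the N10 side as cheap, its contact with O7 being tolerable or even attractive, and placed the cost on the other side, where the oxygen on C12 pressed against C6. That pressure was thought to ease as the aryl ring turned perpendicular to the pyrazole and its bond splayed outward, as H8 rotated away, and as C3-C9 stretched and bent. Regained conjugation was taken to return a little energy. The forecaster therefore settled on a moderate barrier, lower than that of a fully substituted biaryl.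

The calculated path runs from the first minimum through the transition state to the second minimum, with the drawing the same at both ends. The potential was trained to match ωB97M-V/def2-TZVPD. Along that path the geometry runs as follows. At the saddle point C1 faces C12 and N10 faces C4. The dihedral angle C1-C3-C9-C4 is 180° at the transition state. The twist about C3-C9 is about 55° in the first minimum, 0° at the saddle and about 55° in the second minimum. The guess for the twist at the start, 60°, lay about 5° too wide. Where C1 passes C12, the nearest approach is C6···H8 at 1.88 Å, and at the transition state, where N10 meets C4, H10···O7 is down to 1.85 Å. The guess that H8 would rotate away did not hold, as it points towards C6. At the transition state C3-C9 reads 1.49 Å; it is 1.47 Å in the first minimum and 1.47 Å in the second minimum. A turn about C6-C1 comes with the motion.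

The energy profile completes the answer. Values are gas-phase electronic energy, measured from the first minimum. The turn passes over an 8.0 kcal/mol barrier. The path was followed from one starting conformer. The end lies at 0.1 kcal/mol against the start, which counts as level. On the barrier the forecaster offered 13.0 kcal/mol, which is 5.0 kcal/mol too high. One ring is symmetric about the axis in the drawing, so a turn in the opposite sense brings equivalent atoms together; it was not computed.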